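Two bonds have to be made in `C=C[C:3]#[N+:1][O-:5].COc1ccc(S(=O)(=O)[C:6]#[N:2])cc1>>C=C[c:3]1[n:1][o:5][c:6](S(=O)(=O)c2ccc(OC)cc2)[n:2]1`: C3-N2 and O5-C6. No bond is drawn as broken. The left partner offers its two outer atoms, C3 and O5, with N1 between them. N1 carries a formal positive charge and O5 a formal negative charge. C3 is triply bonded to N1 and bears a vinyl group. The right partner offers two atoms, C6 and N2, joined by a triple bond. C6 bears a sulfonyl group, whose sulfur links it to a benzene ring that also bears a methoxy group.

In the drawn product the formal charges are gone. A ring of five atoms runs through C3, N1, O5, C6 and N2. The vinyl group stays on C3, now between N1 and N2, and the sulfonyl group stays on C6, now between O5 and N2.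

The step drawn here, read from left to right, is a 1,3-dipolar cycloaddition of a nitrile oxide to a cyano group.

Three things are open: the height of the way from the two partners to the ring, the place of the transition state on that way, and the energy between the two ends of the path. Two pairs of atoms are the ones to watch, C3 with N2 and O5 with C6.

In what comes, energies are given in electronic energy at B3LYP-D3(BJ)/def2-SVP in the gas phase and a barrier is counted from the complex of the two partners, unless something else is named. Throughout, the bond orders are of Wiberg's kind, in the IAO basis.

What do C3-N2 and O5-C6 measure on the climb? 25% of the way along the stretch of the path in which the bonds change, the electronic energy at B3LYP-D3(BJ)/def2-SVP in the gas phase lies 13.2 kcal/mol above the complex of the two partners; C3-N2 measures 2.17 Å (bond order 0.21), O5-C6 measures 2.24 Å (0.18).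

Where does the transition state lie? The transition state is reached at 33% of the stretch of the path in which the bonds change.

How far have the two forming bonds moved in bond order at the transition state? At the transition state the two forming bonds stand, on average, at 22% of their change in bond order; under 40% counts as early and over 60% as late, so it is early; the per cent of the stretch measures something else, the place on the way.

How high is the transition state? The climb to it comes out as a barrier of 13.9 kcal/mol at B3LYP-D3(BJ)/def2-SVP in the gas phase, in electronic energy, above the complex of the two partners. Beside it stands a barrier of 16.0 kcal/mol at ωB97M-V/def2-TZVP//B3LYP-D3(BJ)/def2-SVP in the gas phase, in electronic energy, above the complex of the two partners.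

What do C3-N2 and O5-C6 measure on the far side of the transition state? 99% of the way along the stretch of the path in which the bonds change, the electronic energy at B3LYP-D3(BJ)/def2-SVP in the gas phase lies 41.0 kcal/mol below the complex of the two partners; C3-N2 measures 1.41 Å (bond order 1.15), O5-C6 measures 1.42 Å (1.06).

The path goes on beyond the point at 99% of that stretch: the energy there is still 8.1 kcal/mol above the minimum at the product end of the path. The step as drawn carries a reaction energy of -49.1 kcal/mol at B3LYP-D3(BJ)/def2-SVP in the gas phase, in electronic energy, between the minima at the two ends of the path.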